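`C[N:7]=[C:8]=O.C[C:6](=O)[OH:9]`

A methyl group sits on N7 of methyl isocyanate and another on C6 of acetic acid, the two molecules of the step `C[N:7]=[C:8]=O.C[C:6](=O)[OH:9]>>C[N:7]([C:8](=O)[OH:9])[C:6](C)=O`. Sorted by what happens to the bonds, this step stands with steps that start from two molecules, from a public data set, recomputed alike, in which likewise a carbon-nitrogen bond forms, a carbon-oxygen bond forms, a carbon-oxygen bond breaks and a carbon-nitrogen double bond becomes a single bond. Of a structure only the changing bonds, and which of them have an atom in common, decide on membership; 10 non-hydrogen atoms is the largest member's size. In methyl isocyanate a double bond joins N7 to C8, and C8 carries a second double bond, to an oxygen atom that bears no label. In acetic acid C6 bears a carbonyl oxygen and the hydroxyl oxygen O9, and O9 carries the acidic hydrogen. The nitrogen of one molecule and the carbonyl carbon of the other are the atoms that become joined. N7-C6 forms. C8-O9 forms, and C6-O9 breaks, so the hydroxyl oxygen passes from the acid carbon to the isocyanate carbon with its hydrogen. N7-C8 drops to a single bond. At the saddle point N7, C8, O9 and C6 make up a ring of four atoms. The product is a nitrogen compound with three carbon substituents on N7: the methyl group, an acetyl group through C6 and a carboxyl group through C8, in which C8 now bears the hydroxyl oxygen O9. Gas phase, electronic energies, barriers from the separated molecules; the geometries come from B3LYP-D3(BJ)/def2-SVP. This step's barrier reads 36.3 kcal/mol at B3LYP-D3(BJ)/def2-SVP and 38.5 kcal/mol at ωB97M-V/def2-TZVP, a move by +2.2 kcal/mol. That move has a median of +4.3 kcal/mol in its class (70 steps computed alike) and runs from +2.3 kcal/mol to +7.9 kcal/mol in eight of ten: this step lies under the lower end of that span. For a next step computed alike expect the barrier at ωB97M-V/def2-TZVP within 3.6 kcal/mol of its barrier at B3LYP-D3(BJ)/def2-SVP plus the class's median: it held in eight of ten or more of these steps. With nothing added this step's barriers at B3LYP-D3(BJ)/def2-SVP and at ωB97M-V/def2-TZVP lie 2.2 kcal/mol apart; once the median is added the distance is 2.1 kcal/mol (the sum: 40.6 kcal/mol): within the allowance; the allowance is the greater distance from the median to an end of the span, so a step past the end nearer the median may still lie within it. This step is one of the 70 steps counted.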